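Start with what you can read off the drawing. The nitrone is `CC/[CH:6]=[N+:5](/C)[O-:4]` and the alkyne is `COC(=O)C[C:7]#[CH:1]`. On the nitrone, C6 carries an ethyl group and one hydrogen, N5 carries a methyl group and the formal positive charge, and O4 holds the formal negative charge. On the alkyne, C1 is the bare end of the triple bond with its hydrogen, while C7 carries a methylene group, and that methylene leads on to the methyl ester.

What can these two do? C6 and O4 each need a new partner, and the triple bond offers two carbons, so you have two ways of pairing them. In one, `CC/[CH:6]=[N+:5](/C)[O-:4].COC(=O)C[C:7]#[CH:1]>>CC[C@@H:6]1[N:5](C)[O:4][C:7](CC(=O)OC)=[CH:1]1`, C6-C1 forms and O4-C7 forms, and the substituted carbon ends up at oxygen. In the other, `CC/[CH:6]=[N+:5](/C)[O-:4].COC(=O)C[C:7]#[CH:1]>>CC[C@@H:6]1[N:5](C)[O:4][CH:1]=[C:7]1CC(=O)OC`, C6-C7 forms and O4-C1 forms, and the substituted carbon ends up at carbon. Either way C6-N5 drops to a single bond, C1-C7 drops from a triple to a double bond and a five-membered ring closes.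

Which pairing would you expect from the structures alone? The forecaster reasoned that a saturated carbon would keep the ester from conjugating with the triple bond. It thought that the ester would pull only weakly through that carbon. The forecaster argued that donation from the dipole into the alkyne should control the pairing. It reasoned that the larger coefficients would sit on C6 (a mistake, since a nitrone's donor orbital, the HOMO, has its larger coefficient on the oxygen) and on the bare C1, and that C6 should therefore bond to C1. The forecaster argued that joining C6 to C7 would bring two substituted centres together. The forecaster expected that the substituted carbon at oxygen path would have the lower barrier, and it judged that the remote ester would erode this preference without reversing it. The forecaster also guessed a size for the gap between the two barriers.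

For the energies that come now, the level is ωB97M-V/def2-TZVP//B3LYP-D3(BJ)/def2-SVP in the gas phase, the energies are given in electronic energy and a barrier is counted from the separated molecules, unless something else is named. The blind forecast that the substituted carbon at oxygen path would have the lower barrier holds: the barrier in electronic energy above the separated molecules at ωB97M-V/def2-TZVP//B3LYP-D3(BJ)/def2-SVP in the gas phase on the substituted carbon at oxygen path, 10.6 kcal/mol, is lower than that on the substituted carbon at carbon path, 12.7 kcal/mol. On the size of the gap, the blind forecast of 2.0 kcal/mol for the gap by which the substituted carbon at oxygen path would lie below the other, both barriers taken in electronic energy above the separated molecules at ωB97M-V/def2-TZVP//B3LYP-D3(BJ)/def2-SVP in the gas phase, came out 0.1 kcal/mol too small, which counts as a hit.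

Where does this leave the two paths? In the calculation, the substituted carbon at oxygen path is favoured over the substituted carbon at carbon path, of the paths computed, and the barrier in electronic energy above the separated molecules at ωB97M-V/def2-TZVP//B3LYP-D3(BJ)/def2-SVP in the gas phase of the substituted carbon at oxygen path lies 2.1 kcal/mol below that of the substituted carbon at carbon path.

Now walk up to the saddle points, where the reacting atoms form a ring of five atoms on each path. One optimised structure has C6-C1 at 2.16 Å and O4-C7 at 2.16 Å at the transition state of the substituted carbon at oxygen path, and the other has C6-C7 at 2.21 Å and O4-C1 at 2.09 Å at the transition state of the substituted carbon at carbon path. How far have these bonds come? To answer that you need a measure, and by bond order is meant the Wiberg bond order in the IAO basis, at B3LYP-D3(BJ)/def2-SVP. C6-C7 and O4-C1 are about equally far along at the transition state of the substituted carbon at carbon path. Next, set the two paths side by side: the mean share of their change in bond order that the two forming bonds have made at the transition state of the substituted carbon at carbon path, 32%, and that at the transition state of the substituted carbon at oxygen path, 31%, are about the same.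

And what of the balance between the two forming bonds on each path? The synchronicity at the transition state of the substituted carbon at carbon path, 0.96, is larger than that at the transition state of the substituted carbon at oxygen path, 0.87. Where on the way from reactants to product do these saddle points stand? The transition state is early in both paths.

Now look past the saddle points to the two rings. The products are `CC[C@H]1C=C(CC(=O)OC)ON1C` and `CC[C@H]1C(CC(=O)OC)=CON1C`, and the reaction energy in electronic energy between the separate, relaxed molecules of the two sides at ωB97M-V/def2-TZVP//B3LYP-D3(BJ)/def2-SVP in the gas phase on the substituted carbon at oxygen path, -52.9 kcal/mol, is lower than that on the substituted carbon at carbon path, -51.3 kcal/mol.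

One last look, at the level that supplied the geometries, which has its own pair of barriers: the barrier in electronic energy above the separated molecules at B3LYP-D3(BJ)/def2-SVP in the gas phase on the substituted carbon at oxygen path, 5.1 kcal/mol, is lower than that on the substituted carbon at carbon path, 7.4 kcal/mol.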